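The reacting atoms stand in `C1CC(c2c(Cl)cccc2)CC[N:5]1Cc1ccn2c(c1C(F)(F)F)nnc2CC1CC1.[CH2:4]([Br:2])C=C>>C=C[CH2:4][N@+:5]1(Cc2ccn3c(CC4CC4)nnc3c2C(F)(F)F)CC[C@H](c2ccccc2Cl)CC1.[Br-:2]`. In the substrate, N5 is a ring nitrogen: two ring methylene groups sit on it, and a third methylene group joins it to the fused ring system, where the neighbouring ring carbon carries the trifluoromethyl group. In the allyl bromide, C4 is a methylene carbon that carries Br2 and the vinyl group.

In the product, N5 bears four carbon groups and a formal positive charge, and Br2 stands alone as bromide. N5-C4 forms and C4-Br2 breaks.

The step is a displacement of halide from an alkyl halide by a tertiary amine.

How high is the barrier of this step, and what kind of energy does that number belong to? Where is its zero?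

For the bare number, counting starts at the separated molecules, with gas-phase electronic energy, except where stated. OrbMol v2 (a neural network potential) yielded the geometries and energies. This step has a 22.0 kcal/mol barrier, in electronic energy, above the separated molecules. The path was followed from one starting conformer.

What becomes of that number when the energy is a free energy? The treatment of low modes after Grimme places the entropy of each vibration between that of a harmonic oscillator and that of a free rotor, the softer vibrations nearer the rotor, and leaves zero-point energy and enthalpy harmonic. The barrier from the isolated molecules climbs by 16.0 kcal/mol when free energy (low modes after Grimme, 1 atm and 298 K) replaces electronic energy. In this kind of energy this step has a 38.0 kcal/mol barrier, in free energy, above the separated molecules.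

Where else can the count begin? Two molecules offer a second zero: the minimum in which both partners lie together. From the two partners' complex the electronic barrier is 5.9 kcal/mol higher than from the separate molecules. The same saddle point then has a 27.9 kcal/mol barrier, in electronic energy, above the two partners' complex. As a free energy, it has a 30.3 kcal/mol barrier, in free energy, above the two partners' complex. The potential imitates ωB97M-V with def2-TZVPD.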